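Which groups sit on or next to the reacting atoms of `CC[C:7](=[CH2:8])[CH:1]=[O:2].C1C[CH:6]=[CH:5]1>>CC[C:7]1=[CH:1][O:2][C@H:6]2CC[C@H:5]2[CH2:8]1`?

The step drawn here, read from left to right, is a hetero-Diels-Alder reaction of a heterodiene with an alkene.

The heterodiene is `CC[C:7](=[CH2:8])[CH:1]=[O:2]`. O2 is the oxygen of its aldehyde group, double-bonded to C1, which carries one hydrogen. C1 is joined to C7, and C7 bears an ethyl group and a double bond to C8, a methylene end.

The alkene is `C1C[CH:6]=[CH:5]1`, cyclobutene. C5 and C6 share the double bond of its four-membered ring, and each carries one hydrogen and one ring methylene group.

Which bonds change, and between which atoms? Two bonds join the molecules: C8-C5 forms and O2-C6 forms. C1-O2 drops to a single bond, C8-C7 drops to a single bond, and C5-C6 drops to a single bond. C7-C1 rises to a double bond.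

What is new in the product? It holds a new ring containing O2, fused to the four-membered ring at C5 and C6. C5 now bears C8, and C6 now bears O2.

The two barriers are taken from the separated molecules; one level serves throughout, B3LYP-D3(BJ)/def2-SVP in the gas phase, for geometries and harmonic frequencies too; in this class two molecules meet at the saddle point.

A barrier with zero-point energy is the electronic barrier plus the change in the energy that vibrations retain at absolute zero.

The electronic barrier of this step, 17.0 kcal/mol, becomes 18.6 kcal/mol with zero-point energy: the correction amounts to +1.6 kcal/mol.

+1.7 kcal/mol is the median correction over 153 of the class's steps, and +1.4 kcal/mol to +2.0 kcal/mol holds four in five of them; the step told here lies inside that range.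

To estimate a further step of this class, add 1.7 kcal/mol to its electronic barrier and expect to be within 0.3 kcal/mol, as for at least four in five counted steps.

Here: 18.7 kcal/mol by the sum, 18.6 kcal/mol by the calculation: 0.1 kcal/mol apart, inside the margin.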